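Two bonds have to break in `COC[C@@H]1C[C@@H:1]2[N:4]=[N:7][C@@:6]1(C)[N:2]=[N:5]2>>COC[C@@H]1C[CH:1]=[N:4][N:7]=[C:6]1C.[N:5]#[N:2]`, and they are C6-N2 and N5-C1. Nothing new has to be joined: the drawn structures link no pair of atoms that was apart on the left. What else changes is bond order. C6-N7 rises to a double bond, C1-N4 rises to a double bond, and N4-N7 drops to a single bond. N2-N5 is drawn double on the left and triple on the right, where it stands on its own as `N#N`.

Let us read the left side slowly. The reactant `COC[C@@H]1C[C@H:1]2[N:5]=[N:2][C@:6]1(C)[N:7]=[N:4]2` is a bicycle: two bridgehead carbons joined by three bridges of two atoms each. C1 carries a hydrogen and C6 carries a methyl group. One bridge is N2 and N5, a second is N4 and N7, and the third is all carbon: a methylene next to C1 and, next to C6, a ring carbon bearing the methoxymethyl group. Each bridgehead holds one nitrogen of each nitrogen bridge: N2 and N7 sit on C6, N5 and N4 sit on C1. So each bridgehead gives up one nitrogen and keeps the other, C6 keeping N7 and C1 keeping N4. On the right stands `COC[C@@H]1C[CH:1]=[N:4][N:7]=[C:6]1C`, a six-membered ring that still carries the methyl and methoxymethyl groups. Read along that ring, C1-N4 and C6-N7 are the two double bonds, linked by N4-N7.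

The step drawn here, read from left to right, is a retro-Diels-Alder loss of dinitrogen from the bicyclic adduct of an azine and an alkene.

Two things are open for us. Where along the stretch of the path in which the bonds change does the transition state lie? And do C6-N2 and N5-C1 change together or one after the other?

For the numbers, the level is B3LYP-D3(BJ)/def2-SVP in the gas phase and the energies are given in electronic energy, unless something else is named; a barrier is counted from the minimum at the reactant end of the path. Also, by bond order is meant the Wiberg bond order in the IAO basis, by charge the IAO charge.

At our opening point on the path we look at the two bonds that tie N2 and N5 to the bridgeheads. 4% into the stretch of the path in which the bonds change, the electronic energy at B3LYP-D3(BJ)/def2-SVP in the gas phase stands at 2.4 kcal/mol above the minimum at the reactant end of the path; C6-N2 is 1.58 Å long (bond order 0.86), N5-C1 is 1.55 Å long (0.89).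

Next on the board is the pair of bonds along the whole stretch. Does one of them run ahead of the other? Along the path C6-N2 and N5-C1 change together. C6-N2 reaches half of its change at 34% of the stretch of the path in which the bonds change, and N5-C1 reaches half of its change at 35% of that stretch. The path has a single stage.

Now to the other question, the place of the saddle point on that stretch. The transition state comes at 30% of the stretch of the path in which the bonds change, and judged by how far the bond changes have come, the transition state is central. How high does it stand? The climb comes out as a barrier in electronic energy above the minimum at the reactant end of the path at B3LYP-D3(BJ)/def2-SVP in the gas phase that comes to 9.5 kcal/mol. Right beside it we write a barrier in electronic energy above the minimum at the reactant end of the path at ωB97M-V/def2-TZVP//B3LYP-D3(BJ)/def2-SVP in the gas phase that comes to 12.5 kcal/mol.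

Which of the two bonds has come further at the saddle point? At the transition state, C6-N2 and N5-C1 are about equally far along. We look once more at the two bridgeheads and at N2 and N5 between them: 30% into the stretch of the path in which the bonds change, the electronic energy at B3LYP-D3(BJ)/def2-SVP in the gas phase stands at 9.5 kcal/mol above the minimum at the reactant end of the path; C6-N2 is 1.83 Å long (bond order 0.55), N5-C1 is 1.80 Å long (0.57). The point at 30% of that stretch is not the path's end: its energy stands 45.1 kcal/mol above the minimum at the product end of the path. The step has a reaction energy in electronic energy between the minima at the two ends of the path at B3LYP-D3(BJ)/def2-SVP in the gas phase that comes to -35.6 kcal/mol.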